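Start with the drawing, `N[C:2]1=[CH:4][C:9](=[O:3])[CH2:5]N1>>N[C:2]1([CH:4]=[C:9]=[O:3])N[CH2:5]1`: C2 carries an amino group and the ring nitrogen, C4 one hydrogen, C9 the carbonyl oxygen O3, and C5 two hydrogens and that same ring nitrogen. In this step, as in every member of its class, a carbon-carbon bond forms, a carbon-carbon bond breaks, a carbon-carbon single bond becomes a double bond and a carbon-carbon double bond becomes a single bond; the members are steps that start from one molecule, all from two public data sets and recomputed here. The sorting looks at the changing bonds and at which of them share an atom, at nothing beyond in the molecule; the members hold up to 10 non-hydrogen atoms.

The reactant is a single neutral molecule, a five-membered ring of C2, C4, C9, C5 and the nitrogen. The C2-C4 double bond has C2 at its end with two nitrogens, and C4 at its end next to the carbonyl carbon C9. C5 is the methylene between C9 and the ring nitrogen. In this step C5 trades its bond to C9 for a bond to C2: C5-C9 breaks and C5-C2 forms. C9-C4 rises to a double bond and C2-C4 drops to a single bond. At the saddle point C2, C4, C9 and C5 form a ring of four atoms, and O3 lies outside it. The product is an isomer of the reactant and is new in two places. C2, C5 and the nitrogen make a three-membered ring, an aziridine. On C2, which now has four single bonds, hangs an open ketene unit of C4, C9 and O3, in which C9 bears two double bonds.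

Measured from the minimum at the reactant end of the path, the two barriers share one level, B3LYP-D3(BJ)/def2-SVP, which also gave geometries and harmonic frequencies; the gas counts as ideal, 1 atm, 298.15 K; in this class one molecule passes through the saddle point. A Gibbs free energy of activation adds to the electronic barrier the changes in zero-point energy, thermal enthalpy and, times minus the temperature, entropy. A correction of -3.7 kcal/mol leads from this step's barrier of 79.6 kcal/mol in electronic energy to 75.9 kcal/mol in free energy. -0.7 kcal/mol is the entropy term by itself: translation and nearly all rotation of the single molecule carry through to the saddle point unchanged. The class is counted over 812 steps: their median correction is -2.1 kcal/mol, and four in five of them fall between -3.8 kcal/mol and -0.1 kcal/mol; the step told here lies inside that range. With 2.1 kcal/mol taken off, the electronic barrier met the barrier in free energy within 2.0 kcal/mol in at least four of five counted steps; the same serves for a further step of the class. Tried on this step: 79.6 kcal/mol with 2.1 kcal/mol taken off comes to 77.5 kcal/mol; the calculation gives 75.9 kcal/mol: 1.6 kcal/mol off, inside the margin.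

How often such an estimate holds was counted on some computed cases of the class; for further cases it may hold less often.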